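The bonds to make and break, as `CCOC(=O)/[C:8](=[CH:7]/[N-:1][N+:6]#[C:5]C)[CH3:4]>>CCOC(=O)[C:8](/[CH:7]=[N:1]\[N:6]=[CH:5]\C)=[CH2:4]` draws them, are H4-C5, which forms, and H4-C4, which breaks. As drawn, from left to right, this step is a [1,6] shift of hydrogen from a methyl group, cis to the dipole on the far carbon of the vinyl group, to the nitrile carbon of an N-vinyl nitrile imine, giving an azine. This shift is one of two rival steps of this nitrile imine, and this calculation does not show it to beat the other, ring closure to a 4H-pyrazole. The starting material carries its formal charges on the two nitrogens: N6 has the plus, N1 has the minus, and N6 is triple-bonded to C5. C5 bears a methyl group. N1 is joined to C7, a vinyl carbon with one hydrogen, and C7 is double-bonded to C8. C8 carries the ethyl ester group and C4, a methyl carbon with three hydrogens, H4 among them. Counting along the chain from C4 through C8, C7, N1 and N6 to C5 gives six atoms, and the two end carbons are the ones that trade H4. The product, `[CH2:4]=[C:8](/[CH:7]=[N:1]\[N:6]=[CH:5]\C)C(=O)OCC`, is uncharged as drawn. C5 now bears the former H4 and its methyl group, and N6-C5 is drawn double. C4 is a methylene end: C4-C8 rises to a double bond and C8-C7 drops to a single bond. C7-N1 rises to a double bond. On geometries from B3LYP-D3(BJ)/def2-SVP throughout: electronic energies in the gas phase, with barriers from the reactant at its lowest located minimum. From M06-2X/def2-TZVP to ωB97M-V/def2-TZVP this step's barrier goes from 30.3 kcal/mol to 28.1 kcal/mol: by -2.2 kcal/mol. Computed alike, 99 steps of its class show a median move of -1.9 kcal/mol; eight of ten moves range from -3.8 kcal/mol to -1.4 kcal/mol: this step lies inside that span. Take the barrier at M06-2X/def2-TZVP of a next step computed alike and add the median of its class; the barrier at ωB97M-V/def2-TZVP should lie within 1.9 kcal/mol of that: in eight of ten cases or more a counted step stayed within the allowance. By themselves this step's two barriers differ by 2.2 kcal/mol; the sum comes to 28.4 kcal/mol with the median, 0.3 kcal/mol away: within the allowance. The 99 steps counted do not include this step.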